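A: The step as drawn is `CO[C@:7]12[CH:2]=[CH:4][C@H:6]([O:9][C:11]1=O)[C:5](c1cccs1)=[CH:8]2>>CO[c:7]1[cH:2][cH:4][cH:6][c:5](-c2cccs2)[cH:8]1.O=[C:11]=[O:9]`. A methoxy group sits on C7, and C7 also holds the carbonyl carbon C11. C6 carries a hydrogen and O9, and O9 is joined to C11. The thienyl group sits next door on C5.

B: What has to go?

A: C7-C11 and C6-O9 both break, and the bridge of C11 and O9 leaves. The ring of C2, C4, C6, C5, C8 and C7 stays.

A: As drawn, from left to right, this step is a retro-Diels-Alder loss of carbon dioxide from the bicyclic adduct of a 2-pyrone and an alkyne.

B: What height would someone with only these structures expect?

A: The forecaster reasoned that the two bonds would break in one concerted pericyclic move. The methoxy group on C7 should stabilise positive character there as the C7-C11 bond loosens. The thienyl group on C5 should extend the conjugation of the new ring. The forecaster expected a barrier under those of retro-cycloadditions that release an alkene.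

B: And the energy of the whole step?

A: The forecaster argued that a benzene ring and a very stable small molecule should both result. It expected a step that runs downhill on the electronic surface.

B: Now the height itself.

A: The level is ωB97M-V/def2-TZVP//B3LYP-D3(BJ)/def2-SVP in the gas phase and the energies are given in electronic energy, unless something else is named; a barrier is counted from the reactant at its lowest located minimum. The calculation arrives at a barrier in electronic energy above the reactant at its lowest located minimum at ωB97M-V/def2-TZVP//B3LYP-D3(BJ)/def2-SVP in the gas phase that comes to 18.5 kcal/mol. The blind forecast of 25.0 kcal/mol for the barrier in electronic energy above the reactant at its lowest located minimum at ωB97M-V/def2-TZVP//B3LYP-D3(BJ)/def2-SVP in the gas phase came out 6.5 kcal/mol too high.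

B: Zero-point energy next?

A: That correction brings a barrier in electronic energy with zero-point energy above the reactant at its lowest located minimum at ωB97M-V/def2-TZVP//B3LYP-D3(BJ)/def2-SVP in the gas phase that comes to 17.1 kcal/mol.

B: Enthalpy?

A: Here stands a barrier in enthalpy above the reactant at its lowest located minimum at ωB97M-V/def2-TZVP//B3LYP-D3(BJ)/def2-SVP in the gas phase that comes to 17.1 kcal/mol.

B: And free energy?

A: Harmonic modes give a barrier in free energy (harmonic, 1 atm) above the reactant at its lowest located minimum at ωB97M-V/def2-TZVP//B3LYP-D3(BJ)/def2-SVP in the gas phase that comes to 17.2 kcal/mol. Treating the low modes after Grimme gives a barrier in free energy (low modes after Grimme, 1 atm) above the reactant at its lowest located minimum at ωB97M-V/def2-TZVP//B3LYP-D3(BJ)/def2-SVP in the gas phase that comes to 17.0 kcal/mol.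

B: What is left to choose?

A: The standard state is the fixed pressure or concentration to which a free energy refers every species; for dissolved species it is a concentration. With the molar state, harmonic modes give a barrier in free energy (harmonic, 1 M) above the reactant at its lowest located minimum at ωB97M-V/def2-TZVP//B3LYP-D3(BJ)/def2-SVP in the gas phase that comes to 17.2 kcal/mol. The low modes after Grimme then give a barrier in free energy (low modes after Grimme, 1 M) above the reactant at its lowest located minimum at ωB97M-V/def2-TZVP//B3LYP-D3(BJ)/def2-SVP in the gas phase that comes to 17.0 kcal/mol.

B: Where does the step lead?

A: The step has a reaction energy in electronic energy between the minima at the two ends of the path at B3LYP-D3(BJ)/def2-SVP in the gas phase that comes to -57.5 kcal/mol. It also has a reaction energy in electronic energy between the minima at the two ends of the path at ωB97M-V/def2-TZVP//B3LYP-D3(BJ)/def2-SVP in the gas phase that comes to -51.8 kcal/mol. Finally comes a reaction energy in electronic energy between the separate, relaxed molecules of the two sides at ωB97M-V/def2-TZVP//B3LYP-D3(BJ)/def2-SVP in the gas phase that comes to -47.7 kcal/mol. The blind forecast of -40.0 kcal/mol for the reaction energy in electronic energy between the separate, relaxed molecules of the two sides at ωB97M-V/def2-TZVP//B3LYP-D3(BJ)/def2-SVP in the gas phase came out 7.7 kcal/mol too high.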